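Which bonds have to be made and broken in `CO[B:7](OC)[CH2:2]/[CH:1]=[CH:5]/Cl.FC(F)[CH:9]=[O:4]>>CO[B:7](OC)[O:4][C@@H:9](C(F)F)[C@@H:5](Cl)[CH:1]=[CH2:2]`?

Two bonds have to be made, C5-C9 and B7-O4, and one has to be broken, C2-B7. As drawn, from left to right, this step is an allylboration of an aldehyde. Take the left side atom by atom. The boron compound has B7 bonded to two methoxy oxygens and to C2, a methylene carbon. C2 is joined to C1, and C1 carries a double bond to C5. C5 bears a chlorine atom and a hydrogen, and as drawn the chlorine stands trans to C2 across that double bond. The second molecule is difluoroacetaldehyde: C9 is its carbonyl carbon, double-bonded to O4, and it bears a hydrogen and a difluoromethyl group. The product side holds one molecule. B7 passes from C2 to O4 and has three oxygen neighbours, as a borate ester. O4-C9 drops to a single bond, and that oxygen links boron to C9. C5-C1 drops to a single bond, and C1-C2 rises to a double bond. C1 and C2 form a vinyl group. C9 bears the difluoromethyl group, a hydrogen, O4 and C5; C5 bears the chlorine, a hydrogen, C1 and C9. Both C5 and C9 are stereocentres, each with the configuration drawn.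

Only the level of the energy changes: the geometries are those of B3LYP-D3(BJ)/def2-SVP; by reaction energy is meant the difference between the separate, relaxed molecules of the two sides; the comparison is of electronic energies in the gas phase. At M06-2X/def2-TZVP this step's reaction energy is -52.5 kcal/mol; at ωB97M-V/def2-TZVP it is -50.2 kcal/mol, a shift of +2.3 kcal/mol. Among the 98 steps counted for this class, the shift has its median at +2.6 kcal/mol; +2.1 kcal/mol to +3.1 kcal/mol holds eight of ten; this step, one of those counted, lies inside that span. As to a further step of the class, the reaction energy at ωB97M-V/def2-TZVP is estimated as the one at M06-2X/def2-TZVP plus 2.6 kcal/mol, with a margin of 0.5 kcal/mol, as far as that span reaches from the median; that margin is on the change of level alone. This step by the rule: -52.5 kcal/mol plus 2.6 kcal/mol comes to -49.9 kcal/mol; at ωB97M-V/def2-TZVP the calculation gives -50.2 kcal/mol; 0.3 kcal/mol apart, inside the margin.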